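The bonds to be made and broken are named by the labels in `[CH3:5][OH:9].c1coc(C[CH:2]=[O:7])c1>>[CH2:5]=[O:9].c1coc(C[CH2:2][OH:7])c1`: H5-C2 and H9-O7 form, H5-C5 and O9-H9 break. As drawn, from left to right, this step is an uncatalysed transfer of two hydrogens from an alcohol to a carbonyl group. The alcohol is methanol, `[CH3:5][OH:9]`. Its single carbon, C5, bears three hydrogens, of which H5 is the one that moves, and its oxygen, O9, bears H9. The carbonyl partner is the aldehyde `[O:7]=[CH:2]Cc1ccco1`. Its carbonyl carbon, C2, is double-bonded to O7 and bears an unnamed hydrogen and a methylene group. That methylene group joins C2 to a furan ring, a five-membered ring of four carbons and one oxygen, at a ring carbon next to the ring oxygen. Neither the methylene group nor the furan ring holds a labelled atom, and none of their bonds stands among those that change. All four species are neutral as drawn. H5 passes from carbon to carbon, C5 to C2, and H9 passes from oxygen to oxygen, O9 to O7. Two bonds to hydrogen break and two form. C5-O9 rises to a double bond, and C2-O7 drops to a single bond. New on the one side is the double bond of formaldehyde, `[CH2:5]=[O:9]`, where C5 now bears two hydrogens and O9 bears none. New on the other side is the alcohol `[OH:7][CH2:2]Cc1ccco1`, where C2 bears the former H5 beside its unnamed hydrogen and O7 bears the former H9. The geometries come from B3LYP-D3(BJ)/def2-SVP; the barriers, electronic energies in the gas phase, count from the separated molecules. From B3LYP-D3(BJ)/def2-SVP to B3LYP-D3(BJ)/def2-TZVP this step's barrier goes from 20.4 kcal/mol to 24.8 kcal/mol: by +4.4 kcal/mol. Its class, 123 steps computed alike, has a median of +5.5 kcal/mol for that change, with eight of ten from +4.4 kcal/mol to +6.3 kcal/mol: this step lies at the lower edge of that span. A next step of this class computed alike: its barrier at B3LYP-D3(BJ)/def2-SVP plus the class's median, give or take 1.1 kcal/mol, is what to expect at B3LYP-D3(BJ)/def2-TZVP: it held in eight of ten or more of these steps. For this step too the sum came within the allowance: 25.9 kcal/mol, 1.1 kcal/mol from its barrier at B3LYP-D3(BJ)/def2-TZVP; with nothing added the two barriers lie 4.4 kcal/mol apart; this step is itself among the 123 steps counted.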